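`[N-:6]=[N+:4]=[O:8].C[C:2](C1OCCO1)=[CH2:3]>>C[C@:2]1(C2OCCO2)[N:6]=[N:4][O:8][CH2:3]1`

`[N-:6]=[N+:4]=[O:8].CC(C)(C)OC(=O)[C:2](C)=[CH2:3]>>CC(C)(C)OC(=O)[C@@:2]1(C)[N:6]=[N:4][O:8][CH2:3]1`

Taken from left to right as drawn, the one reaction is a 1,3-dipolar cycloaddition of nitrous oxide to an alkene and so is the other.

The 1,3-dioxolan-2-yl member and the tert-butoxycarbonyl member differ in one group, the one on C2. On the left-hand side of each stand two molecules: nitrous oxide, with its atoms in the chain N6, N4, O8, and an alkene with the double bond C3-C2, where C3 is a methylene end and C2 carries a methyl group and the changed group. On the right-hand side of each stands one molecule, a five-membered ring running C2, N6, N4, O8, C3. Two bonds are new there: O8-C3 forms and N6-C2 forms. C3-C2 drops to a single bond, and O8-N4 drops to a single bond. The formal charges drawn on N6 and N4 are gone. In the 1,3-dioxolan-2-yl member the changed group is a saturated five-membered ring with two oxygen atoms, bonded through the carbon between them. In the tert-butoxycarbonyl member it is an ester group, bonded through its carbonyl carbon. In both reactions that group stands directly on C2, an atom whose bonds change: on the left-hand side on an alkene carbon, on the right-hand side on a ring carbon bonded to N6 and C3.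

The four reaction energies are electronic energies, computed at B3LYP-D3(BJ)/def2-SVP; the structures of reactants and products were optimised once, in the gas phase, and both media use them; either member's reaction energy is a difference between the separate, relaxed molecules of the two sides: right-hand side less left-hand side; two reaction energies within 1.0 kcal/mol of each other are too close to call; otherwise the more negative one is named as the lower. For the reaction energy in the gas phase the calculation returns -9.7 kcal/mol for the 1,3-dioxolan-2-yl member and -4.1 kcal/mol for the tert-butoxycarbonyl member; the 1,3-dioxolan-2-yl member's reaction energy is the lower of the two, by 5.6 kcal/mol. Taken in a conductor-like polarizable continuum model of toluene, the reaction energy is -10.6 kcal/mol in the 1,3-dioxolan-2-yl member's case and -5.0 kcal/mol in the tert-butoxycarbonyl member's; the two differ by 5.6 kcal/mol, with the 1,3-dioxolan-2-yl member the lower. The difference, the tert-butoxycarbonyl member's reaction energy less the 1,3-dioxolan-2-yl member's, is itself a reaction energy: that of a formal exchange, the tert-butoxycarbonyl member's reaction run forwards and the 1,3-dioxolan-2-yl member's run backwards. The 1,3-dioxolan-2-yl member's reaction energy shifts by -0.9 kcal/mol between the gas phase and the conductor-like model of toluene; the tert-butoxycarbonyl member's shifts by -0.9 kcal/mol; the difference is +5.6 kcal/mol both times: unchanged to the tenth. For this class the count runs over 104 pairs, which draw on 119 reactions: a pair's difference changes by a median of 0.3 kcal/mol, against 0.9 kcal/mol for a reaction energy alone, both as sizes; in eight pairs out of ten the change is 0.6 kcal/mol or less; for the 76 pairs that can be ranked in the gas phase, the ranking in the conductor-like model of toluene is the same in 68, reversed in none and too close to call in 8; this pair was itself counted. If the pair is a new one of this class, carry the difference in the gas phase over unchanged; eight times out of ten the difference in the conductor-like model of toluene lies within 0.6 kcal/mol of that; the ranking is kept in 68 of 76 ranked pairs; for a single reaction energy the median shift is 0.9 kcal/mol, two times the difference's 0.3 kcal/mol or more; what is measured is the change of medium, not the error of the continuum model. In this pair the difference is the same to the tenth at both settings, within the rule's 0.6 kcal/mol; and the 1,3-dioxolan-2-yl member keeps the lower reaction energy from the gas phase to the conductor-like model of toluene.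

How often such an estimate holds was counted on some computed cases of the class; for further cases it may hold less often.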